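`c1ccc([N-:6][N+:4]#[CH:5])cc1.CN(C)C(=O)[C:1]#[CH:9]`

Take the five atoms in which the bonds change: N6, N4 and C5 in one molecule, C1 and C9 in the other. Here is the reaction as drawn: `c1ccc([N-:6][N+:4]#[CH:5])cc1.CN(C)C(=O)[C:1]#[CH:9]>>CN(C)C(=O)[c:1]1[n:6](-c2ccccc2)[n:4][cH:5][cH:9]1`. As drawn, from left to right, this step is a 1,3-dipolar cycloaddition of a nitrile imine to an alkyne.

What do you have on the left? One molecule is `[CH:5]#[N+:4][N-:6]c1ccccc1`, and you can read its reacting part as a chain of three atoms. N6 bears a phenyl group and the formal negative charge, N4 bears the formal positive charge, and C5 bears a hydrogen, with a triple bond between N4 and C5. The other molecule is `[CH:9]#[C:1]C(=O)N(C)C`, where C9 bears a hydrogen and C1 bears a dimethylamide group, attached through its carbonyl carbon.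

And on the right? You have one molecule, `CN(C)C(=O)[c:1]1[cH:9][cH:5][n:4][n:6]1-c1ccccc1`, in which those five atoms close a ring, and neither nitrogen carries a formal charge. Which bonds are new? C5-C9 forms and N6-C1 forms, one at each end of the chain. What is gone? Nothing breaks outright: C5-N4, triple on the left, drops to a double bond, and C9-C1, also triple on the left, drops to a double bond. Now look at what each new bond joins. N6-C1 makes neighbours of the ring atom with the phenyl group and the ring atom with the dimethylamide group, and C5-C9 joins the two carbons that bear hydrogen.

Both reaction energies are differences between the separate, relaxed molecules of the two sides, product side less reactant side; the level is B3LYP-D3(BJ)/def2-SVP in the gas phase, for geometries and harmonic frequencies too; in this class two molecules become one. In electronic energy the reaction energy is -109.6 kcal/mol, with zero-point energy -103.3 kcal/mol: this step's correction comes to +6.3 kcal/mol. Every vibration keeps some energy even at absolute zero, its zero-point energy; one molecule made from two has more vibrations than the two had together. Class aside, over 22,029 computed steps in which two molecules become one, none larger than 28 non-hydrogen atoms, the median correction is +4.5 kcal/mol, four in five from +3.4 kcal/mol to +5.6 kcal/mol; a step of an unknown class can go by this: add 4.5 kcal/mol to its electronic reaction energy, give or take 1.1 kcal/mol. That margin comes from the classes counted, most of them cycloadditions, and holds less often outside them. +5.8 kcal/mol is the median correction of 384 counted steps of this one class; four in five of them lie from +5.3 kcal/mol to +7.0 kcal/mol; this step lies inside that range. On a further step of the class the estimate of the reaction energy with zero-point energy is its electronic reaction energy plus 5.8 kcal/mol, give or take 1.2 kcal/mol, as far as that range reaches from the median; it is the correction's spread that the margin measures: how accurate the reaction energy is at this level is another matter. For this step the count of molecules alone leads to -105.1 kcal/mol, the calculation to -103.3 kcal/mol: a gap of 1.8 kcal/mol, outside the count's margin of 1.1 kcal/mol. With the class's median instead, -109.6 kcal/mol plus 5.8 kcal/mol makes -103.8 kcal/mol, 0.5 kcal/mol away from the computed -103.3 kcal/mol, inside the class's margin of 1.2 kcal/mol; here the class's rule comes nearer.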